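Start with what sits at the reacting atoms. In the alkyne `[CH:3]#[C:1]CCc1ccccc1`, C1 carries the chain, two methylene groups ending in a phenyl ring, and C3 is the terminal carbon, with one hydrogen. The other molecule, `[N-:9]=[N+:4]=[O:5]`, is a row of three atoms, N9, N4 and O5, with the formal negative charge on N9, the formal positive charge on N4 and none on O5. The whole step as drawn: `[N-:9]=[N+:4]=[O:5].c1ccc(CC[C:1]#[CH:3])cc1>>c1ccc(CC[c:1]2[n:9][n:4][o:5][cH:3]2)cc1`. The step drawn here, read from left to right, is a 1,3-dipolar cycloaddition of nitrous oxide to an alkyne.

Two bonds form, one at each end of that row of three. O5-C3 is a new bond from the oxygen end to the carbon with the hydrogen, and N9-C1 is a new bond from the nitrogen end to the carbon with the chain. Note for later: that is the orientation as drawn. In the product, C1, N9, N4, O5 and C3 make up a five-membered ring, and the formal charges are gone. C3-C1 is drawn triple in the alkyne and is a ring bond in the product. O5-N4 and N4-N9, both drawn double on the left, are ring bonds on the right too. The chain is the substituent on C1, and C3 carries its hydrogen.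

Every barrier here is an electronic energy at B3LYP-D3(BJ)/def2-SVP; a barrier is counted from the separated molecules; every structure stays as optimised in the gas phase; a solvent model changes the energy alone. This step has a barrier of 23.3 kcal/mol in the gas phase and one of 25.0 kcal/mol in a conductor-like polarizable continuum model of acetonitrile: the change of medium shifts the barrier by +1.7 kcal/mol. Looking at all 99 counted steps of this class, this change of medium moves the barrier by +1.7 kcal/mol in the median; +1.3 kcal/mol to +2.3 kcal/mol covers eight of ten steps; this step belongs to those counted and lies within that span. As for a further step of this class, the barrier in the gas phase plus 1.7 kcal/mol serves as the estimate of the one in the conductor-like model of acetonitrile; the margin on that is 0.6 kcal/mol, the farthest that the span runs from its median; the margin tells how well the one medium's barrier can stand in for the other's, nothing on the continuum model's accuracy. For the step at hand, 23.3 kcal/mol plus 1.7 kcal/mol gives 25.0 kcal/mol, the very value computed in the conductor-like model of acetonitrile, to the tenth; without the 1.7 kcal/mol of the rule the gap is 1.7 kcal/mol.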